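`COC(=O)[C:5](S(C)(=O)=O)=[N+:3]=[N-:9].FC(F)[C:2]#[CH:1]`

The bonds of this step change within a ring of five reacting atoms at the saddle point, C5, N3, N9, C1 and C2, and the labels in the drawn reaction mark them: `COC(=O)[C:5](S(C)(=O)=O)=[N+:3]=[N-:9].FC(F)[C:2]#[CH:1]>>COC(=O)[C@@:5]1(S(C)(=O)=O)[N:3]=[N:9][CH:1]=[C:2]1C(F)F`. The step drawn here, read from left to right, is a 1,3-dipolar cycloaddition of a diazo compound to an alkyne. The diazo compound `COC(=O)[C:5](=[N+:3]=[N-:9])S(C)(=O)=O` carries its diazo unit on C5: C5 is doubly bonded to N3, N3 is doubly bonded to N9, and the formal charges are plus on N3 and minus on N9. Beyond N3, C5 bears two substituents, a methyl ester group attached through its carbonyl carbon and a methylsulfonyl group attached through sulfur, and it bears no hydrogen. The alkyne `[CH:1]#[C:2]C(F)F` is terminal: C1 bears one hydrogen, and C2 bears a difluoromethyl group, whose carbon holds two fluorine atoms and one hydrogen. A triple bond joins C1 and C2. The drawn product pairs the ends of the two reactants: C5, the carbon end of the diazo unit, bonds to C2, the substituted alkyne carbon, and N9, the nitrogen end, bonds to C1, the carbon that bears the hydrogen. Two new bonds form, C5-C2 and N9-C1, and no bond breaks. C5-N3 drops to a single bond. C2-C1 drops from a triple to a double bond. N3-N9 is drawn as a double bond on both sides of the arrow. The product `COC(=O)[C@@:5]1(S(C)(=O)=O)[N:3]=[N:9][CH:1]=[C:2]1C(F)F` holds a new five-membered ring with no formal charge on either nitrogen, and C5 now bears four different substituents, which makes it a stereocentre, drawn in one configuration. Both barriers count from the separated molecules, at B3LYP-D3(BJ)/def2-SVP, with geometries and harmonic frequencies of that level, as ideal gases at 298.15 K and 1 atm each; in this class two molecules meet at the saddle point. From electronic to Gibbs free energy a barrier adds three changes: zero-point energy, thermal enthalpy, and entropy times minus the temperature. The barrier goes from 9.7 kcal/mol in electronic energy to 23.6 kcal/mol in free energy: by +13.9 kcal/mol. Two molecules become one unit at the saddle point, so free motion turns into vibration: the entropy term alone comes to +13.6 kcal/mol. 227 reactions of the class are counted: their median correction is +12.8 kcal/mol, and four of five run from +11.6 kcal/mol to +14.4 kcal/mol; here it lies inside that range. What to try on a further reaction of the class: add 12.8 kcal/mol, allow a margin of 1.6 kcal/mol; at least four cases in five stayed inside that. Here: 9.7 kcal/mol plus 12.8 kcal/mol makes 22.5 kcal/mol, against 23.6 kcal/mol computed: 1.1 kcal/mol apart, inside the margin.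

How often such an estimate holds was counted on some computed cases of the class; for further cases it may hold less often.

This step's electronic barrier is better taken from ωB97M-V/def2-TZVP, which on the same geometries gives 17.6 kcal/mol.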